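`C/[C:8](C1CC1)=[S+:6]\[O-:7].N#C[C:9]#[C:4]C#N>>C[C@:8]1(C2CC2)[S:6][O:7][C:4](C#N)=[C:9]1C#N`

`C/[C:8](c1c(F)c(F)c(F)c(F)c1F)=[S+:6]\[O-:7].N#C[C:9]#[C:4]C#N>>C[C@@:8]1(c2c(F)c(F)c(F)c(F)c2F)[S:6][O:7][C:4](C#N)=[C:9]1C#N`

Taken from left to right as drawn, the one reaction is a 1,3-dipolar cycloaddition of a sulfine (a thiocarbonyl oxide) to an alkyne and so is the other.

The single change between the two structures is the group on C8: the cyclopropyl member carries a three-membered carbon ring there, joined through one of its ring carbons, and the pentafluorophenyl member carries a benzene ring with fluorine on five of its carbons, joined through the sixth. On the left-hand side of each reaction stand two molecules. One is the sulfine, in which C8 bears a methyl group and the varied group and is double-bonded to S6, and S6 bears O7; S6 carries a formal positive charge and O7 a formal negative charge. The other is the alkyne, a triple bond C9-C4 with a cyano group on each of its two carbons. On the right-hand side of each reaction stands one molecule, a ring of five atoms in the sequence C8, S6, O7, C4, C9. Two bonds are new in both members: C8-C9 forms and O7-C4 forms, and these close the ring. C8-S6 drops to a single bond, the triple bond C9-C4 is a double bond on the right-hand side, and the formal charges on S6 and O7 are gone. The varied group sits directly on C8, an atom whose bonds change, on both sides of the reaction; on the right-hand side C8 is a ring atom bonded to S6 and C9, and the group stands there beside the methyl group, outside the five-membered ring.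

Reaction energies are ranked with their signs, the more negative being the lower, and not ranked at 1.0 kcal/mol or less apart; at neither level is a structure relaxed again: reactants and products stand as optimised at B3LYP-D3(BJ)/def2-SVP; a reaction energy is, for both members, the difference between the separate, relaxed molecules of the two sides, left-hand side subtracted from right-hand side; gas phase and electronic energy are common to the four reaction energies. At B3LYP/def2-SVP, -48.9 kcal/mol is computed as the reaction energy of the cyclopropyl member, -43.1 kcal/mol as that of the pentafluorophenyl member: the cyclopropyl member is lower in reaction energy by 5.8 kcal/mol. At B3LYP-D3(BJ)/def2-SVP the cyclopropyl member shows a reaction energy of -58.2 kcal/mol, the pentafluorophenyl member one of -53.0 kcal/mol: a difference of 5.2 kcal/mol, and the cyclopropyl member lies lower. The pentafluorophenyl member's reaction energy less the cyclopropyl member's equals the energy of an exchange on paper, in which the pentafluorophenyl member's reaction runs forwards and the cyclopropyl member's backwards. On going from B3LYP/def2-SVP to B3LYP-D3(BJ)/def2-SVP the reaction energy of the cyclopropyl member shifts by -9.3 kcal/mol, the one of the pentafluorophenyl member by -9.9 kcal/mol; the difference between the two changes by 0.6 kcal/mol, from +5.8 kcal/mol to +5.2 kcal/mol. For this class the count runs over 566 pairs, which draw on 461 reactions: one reaction energy shifts by 8.4 kcal/mol and a pair's difference by 0.7 kcal/mol (median sizes); in eight pairs out of ten the difference changes by 1.3 kcal/mol at most; for the 429 pairs that can be ranked at B3LYP/def2-SVP, the ranking at B3LYP-D3(BJ)/def2-SVP is the same in 390, reversed in 1 and too close to call in 38; that count includes this pair. On a further pair from this class, take the difference at B3LYP-D3(BJ)/def2-SVP to be its value at B3LYP/def2-SVP: within 1.3 kcal/mol of that value eight times out of ten; the ranking is kept in 390 of 429 ranked pairs; the 0.7 kcal/mol of a difference compares with 8.4 kcal/mol for a reaction energy on its own: at least double; the 1.3 kcal/mol reflects how the differences scatter, not how accurate either level is. Held against that rule, this pair's difference changes by 0.6 kcal/mol, within the rule's 1.3 kcal/mol; the cyclopropyl member stays the lower member, at B3LYP/def2-SVP and at B3LYP-D3(BJ)/def2-SVP.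

How often such an estimate holds was counted on some computed cases of the class; for further cases it may hold less often.

A basis as small as def2-SVP describes oxidised sulfur poorly. The reaction energies are better taken from ωB97M-V/def2-TZVP, which on the same geometries gives -52.6 kcal/mol for the cyclopropyl member and -48.0 kcal/mol for the pentafluorophenyl member.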